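`CC(=O)/[CH:1]=[N+:6](/C)[O-:8].COC[CH:7]=[CH2:4]`

Both reactions start from the same dipole, `CC(=O)/[CH:1]=[N+:6](/C)[O-:8]`, and both add it across a terminal alkene. In each, C1-C4 forms and O8-C7 forms, and the two new bonds close a five-membered ring that contains C1, N6, O8, C7 and C4. Across the same step, C1-N6 drops to a single bond and C4-C7 drops to a single bond. The acetyl group on C1 and the methyl group on N6 stay in place throughout.

The one change is the group on C7. The alkene of the methoxymethyl member is `COC[CH:7]=[CH2:4]`, and its product is `COC[C@H]1C[C@@H](C(C)=O)N(C)O1`. The alkene of the dimethoxyboryl member is `COB(OC)[CH:7]=[CH2:4]`, and its product is `COB(OC)[C@@H:7]1[CH2:4][C@H:1](C(C)=O)[N:6](C)[O:8]1`. C7 gains a bond to O8, so the variation stands directly on a reacting atom. In the dimethoxyboryl partner, boron is bonded to C7 itself; in the methoxymethyl partner, a methylene carbon stands between C7 and the oxygen.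

Two questions are open. How high is each barrier, and what differs between the two transition states?

The setting, unless another is named: electronic energy, ωB97M-V/def2-TZVP//B3LYP-D3(BJ)/def2-SVP, the gas phase, with a barrier measured from the separated molecules. The members are compared by their exo transition states, and the endo ones are left out. In the calculation, going from the methoxymethyl member to the dimethoxyboryl member lowers the barrier in electronic energy above the separated molecules at ωB97M-V/def2-TZVP//B3LYP-D3(BJ)/def2-SVP in the gas phase by 3.5 kcal/mol, from 11.8 kcal/mol to 8.3 kcal/mol. The level of the geometries supplies a second pair of barriers: the barrier in electronic energy above the separated molecules at B3LYP-D3(BJ)/def2-SVP in the gas phase for the dimethoxyboryl member, 2.8 kcal/mol, is lower than that for the methoxymethyl member, 7.9 kcal/mol.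

By bond order is meant the Wiberg bond order in the IAO basis, by charge the IAO charge, at B3LYP-D3(BJ)/def2-SVP. The varied group stands on C7, and the bond arriving at that atom is O8-C7. The first thing to ask is how that bond stands in each transition state, along with the atoms of the dipole. Here, the two members are about the same in the share of its change in bond order that O8-C7 has made, the charge on C1 and the charge on O8, all at the transition state.

The next bond to examine is C1-C4, which forms at the alkene carbon next to C7. How far has it come? In the computed structures, the share of its change in bond order that C1-C4 has made at the transition state of the dimethoxyboryl member, 47%, is larger than that at the transition state of the methoxymethyl member, 40%. Within the methoxymethyl member, C1-C4 and O8-C7 are about equally far along at the transition state of the methoxymethyl member.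

Where does each step end, once the ring is closed? As computed, the reaction energy in electronic energy between the separate, relaxed molecules of the two sides at ωB97M-V/def2-TZVP//B3LYP-D3(BJ)/def2-SVP in the gas phase for the dimethoxyboryl member, -31.0 kcal/mol, is higher than that for the methoxymethyl member, -37.0 kcal/mol.

The charges on the two alkene carbons remain to be examined at the transition state. The calculation finds that the charge on C7 at the transition state of the methoxymethyl member, -0.08 e, is more positive than that at the transition state of the dimethoxyboryl member, -0.23 e, and C7 is the atom that bears the group. At C4, the charge on C4 at the transition state of the dimethoxyboryl member, -0.27 e, is more positive than that at the transition state of the methoxymethyl member, -0.31 e.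

Which charge at the transition state goes with the barrier in this pair?

In this pair the lower barrier in electronic energy above the separated molecules at ωB97M-V/def2-TZVP//B3LYP-D3(BJ)/def2-SVP in the gas phase goes with the less negative charge on C4 at the transition state.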